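Let us start with what is on the board, `CC[C:4](C)=[N+:9]=[N-:1]` and `CC(C)C[C:5]#[CH:6]`. C4 carries an ethyl group and a methyl group, and it is bonded to N9, which in turn is bonded to the terminal N1. In the other molecule C5 carries an isobutyl group and C6 carries a single hydrogen, with a triple bond between these two carbons. So we have a three-atom unit with two open ends, C4 and N1, and two alkyne carbons to meet them. There are two ways of pairing them.

We write the substituted carbon at nitrogen path as `CC[C:4](C)=[N+:9]=[N-:1].CC(C)C[C:5]#[CH:6]>>CC[C@:4]1(C)[N:9]=[N:1][C:5](CC(C)C)=[CH:6]1`. Here the new bonds are C4-C6 and N1-C5. We write the substituted carbon at carbon path as `CC[C:4](C)=[N+:9]=[N-:1].CC(C)C[C:5]#[CH:6]>>CC[C@@:4]1(C)[N:9]=[N:1][CH:6]=[C:5]1CC(C)C`. Here the new bonds are C4-C5 and N1-C6. Each drawn product has a ring of five atoms, and the two differ in where the isobutyl group ends up.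

What could one say from these drawings alone? The forecaster reasoned that the two alkyl groups would raise the filled frontier orbital and concentrate it on C4. The forecaster expected that the isobutyl group on C5 would place the larger lobe of the empty orbital on C6. The forecaster judged that C4 with C6 and N1 with C5 would be the matched pairing. The forecaster argued that a bond from C4 to C5 would push the ethyl and methyl groups against the isobutyl group. The forecaster expected that the substituted carbon at nitrogen path would have the lower barrier, and it guessed a size for the gap.

Unless the sentence names something else, read every energy as electronic energy at ωB97M-V/def2-TZVP on geometries from B3LYP-D3(BJ)/def2-SVP in the gas phase and every barrier as measured from the separated molecules. On the two barriers, the blind forecast that the substituted carbon at nitrogen path would have the lower barrier holds: the barrier in electronic energy above the separated molecules at ωB97M-V/def2-TZVP//B3LYP-D3(BJ)/def2-SVP in the gas phase on the substituted carbon at nitrogen path, 11.8 kcal/mol, is lower than that on the substituted carbon at carbon path, 12.9 kcal/mol. In the calculation, the barrier in electronic energy above the separated molecules at ωB97M-V/def2-TZVP//B3LYP-D3(BJ)/def2-SVP in the gas phase of the substituted carbon at nitrogen path lies 1.1 kcal/mol below that of the substituted carbon at carbon path. The substituted carbon at nitrogen path is favoured over the substituted carbon at carbon path, of the paths computed. Concerning the size of that gap, the blind forecast of 2.5 kcal/mol for the gap by which the substituted carbon at nitrogen path would lie below the other, both barriers taken in electronic energy above the separated molecules at ωB97M-V/def2-TZVP//B3LYP-D3(BJ)/def2-SVP in the gas phase, came out 1.4 kcal/mol too large, which counts as a hit.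

Now we walk up to each transition state and look at the two new bonds. At each one the reacting atoms form a ring of five atoms. We begin with the substituted carbon at nitrogen path, where the optimised structure has 2.23 Å for C4-C6 and 2.39 Å for N1-C5 at the transition state of the substituted carbon at nitrogen path. Its rival comes with 2.31 Å for C4-C5 and 2.28 Å for N1-C6 at the transition state of the substituted carbon at carbon path. Before we go on to position and charge, a word on the terms: the bond orders are of Wiberg's kind, in the IAO basis and the charges are IAO charges, at B3LYP-D3(BJ)/def2-SVP. As for position along the path, the transition state is early in both paths.

Which atoms carry what charge at these two points? We take C4 to begin with, where the charge on C4 at the transition state of the substituted carbon at carbon path, 0.02 e, and that at the transition state of the substituted carbon at nitrogen path, 0.04 e, are about the same. Then we write the remaining three reacting atoms of each path in a column. The substituted carbon at nitrogen path has -0.28 e on C6 at the transition state of the substituted carbon at nitrogen path, -0.06 e on C5 and -0.13 e on N1. The substituted carbon at carbon path has -0.26 e on C6 at the transition state of the substituted carbon at carbon path, -0.07 e on C5 and -0.11 e on N1.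

That leaves the two ring products on the right of the board. For these, the reaction energy in electronic energy between the separate, relaxed molecules of the two sides at ωB97M-V/def2-TZVP//B3LYP-D3(BJ)/def2-SVP in the gas phase on the substituted carbon at carbon path, -60.1 kcal/mol, and that on the substituted carbon at nitrogen path, -59.8 kcal/mol, are about the same. One further pair of barriers stands beside the others: the barrier in electronic energy above the separated molecules at B3LYP-D3(BJ)/def2-SVP in the gas phase on the substituted carbon at carbon path, 10.0 kcal/mol, is higher than that on the substituted carbon at nitrogen path, 8.8 kcal/mol.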